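`O/[N:8]=[N:7]\[CH3:3].C[CH:2]=[CH2:4]`

The forecaster thought of an ene-type addition on seeing the two structures, with the methyl group on N7 expected to give up its hydrogen. What is drawn can be said plainly. One molecule is `[CH3:3]/[N:7]=[N:8]\O` and the other is `[CH2:4]=[CH:2]C`; the product is `[H]/[O+]=[N:8]/[N:7]([CH2-:3])[CH:2](C)[CH3:4]`. H3 leaves C3 and goes to C4, which is the end carbon of the alkene. N7 becomes bonded to C2, the alkene carbon that bears the methyl group. In the product as drawn, C3 carries a negative formal charge and the oxygen a positive one.

The forecaster reasoned that a primary carbanion would be a poor place for the electrons that H3 leaves. It reasoned, mistakenly, that nothing next to C3 would make its hydrogen acidic; in fact the adjacent N7-N8 double bond makes that hydrogen more acidic, by delocalising the charge left behind. The forecaster judged that a charge-separated product made from two neutral molecules should lie high in energy, so the transition state was expected to look like the product. The hydrogen should then be largely handed over to C4, and the bond from N7 to C2 should be far along. The forecaster concluded that the barrier would exceed that of common pericyclic steps.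

What has to be known first is who is who: partner A is `[CH3:3]/[N:7]=[N:8]\O`, which bears C3, H3, N7 and N8, and partner B is `[CH2:4]=[CH:2]C`, which bears C2 and C4. The next thing to settle is the geometry at the saddle point, bond by bond. How close has the hydrogen come to its new carbon? The optimised structure has an H3-C4 distance of 1.32 Å at the transition state, set against an H3-C4 distance of 1.10 Å at the product end of the path. On this length, the blind forecast of 1.35 Å for H3-C4 at the transition state came out 0.03 Å too long, which counts as a hit. How far has the same hydrogen moved from its old carbon? It stands at a C3-H3 distance of 1.53 Å, and it started from a C3-H3 distance of 1.10 Å at the reactant end of the path. Then the bond between the two heavy atoms, where the calculation finds an N7-C2 distance of 2.11 Å at the transition state, with an N7-C2 distance of 1.49 Å at the product end of the path as the value to be reached. The blind forecast of 1.85 Å for N7-C2 at the transition state came out 0.26 Å too short.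

Lengths alone do not tell how much of each bond exists, so a second measure is needed. A word on definitions: charges are IAO charges and bond orders are Wiberg bond orders in the IAO basis, at B3LYP-D3(BJ)/def2-SVP. By that measure, C3-H3 has made 61% of its change in bond order at the transition state, and H3-C4 has made 55% of its change in bond order. For the nitrogen-carbon bond, N7-C2 has made 35% of its change in bond order. The mean of the three is also available: on average the three forming and breaking bonds stand at 50% of their change in bond order. As to where the saddle point lies between the two ends, the blind forecast that the transition state would be late does not hold: this is a central transition state.

What does it cost to get there? An energy needs its convention before it means anything: the level is ωB97M-V/def2-TZVP//B3LYP-D3(BJ)/def2-SVP in the gas phase and the energies are given in electronic energy, unless something else is named; a barrier is counted from the separated molecules. One may also ask where the cost arises, and a split into parts answers that at the level of the geometry: the 52.4 kcal/mol of electronic energy to distort partner A, the 13.4 kcal/mol of electronic energy to distort partner B and the electronic interaction energy of -21.0 kcal/mol between them add up to the barrier of 44.8 kcal/mol in electronic energy above the separated molecules at B3LYP-D3(BJ)/def2-SVP in the gas phase. Between the two molecules, the electronic distortion energy of partner B at B3LYP-D3(BJ)/def2-SVP in the gas phase, 13.4 kcal/mol, is smaller than that of partner A, 52.4 kcal/mol. That leaves the height of the climb itself, for which the computed result is a barrier of 56.1 kcal/mol in electronic energy above the separated molecules at ωB97M-V/def2-TZVP//B3LYP-D3(BJ)/def2-SVP in the gas phase. Regarding this height, the blind forecast of 56.0 kcal/mol for the barrier in electronic energy above the separated molecules at ωB97M-V/def2-TZVP//B3LYP-D3(BJ)/def2-SVP in the gas phase came out 0.1 kcal/mol too low, which counts as a hit.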